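`CS(=O)(=O)[N:3]=[N+:2]=[N-:1].CC(C)(C)OC[C:6]#[CH:9]>>CC(C)(C)OC[c:6]1[n:1][n:2][n:3](S(C)(=O)=O)[cH:9]1`

`CS(=O)(=O)[N:3]=[N+:2]=[N-:1].Brc1ccc(C[C:6]#[CH:9])cc1>>CS(=O)(=O)[n:3]1[n:2][n:1][c:6](Cc2ccc(Br)cc2)[cH:9]1`

As drawn, from left to right, either reaction is a 1,3-dipolar cycloaddition of an azide to an alkyne.

The tert-butoxy member and the 4-bromophenyl member share one azide, methanesulfonyl azide, and one reacting unit in the partner, a terminal alkyne. In the azide, three nitrogens form a chain: N3 carries the methanesulfonyl group through a nitrogen-sulfur bond, N2 in the middle bears a formal positive charge, and N1 at the end bears a formal negative charge. In the alkyne, C9 carries a hydrogen and C6 carries a methylene carbon. In both reactions two bonds form, N3-C9 and N1-C6, and no bond breaks as drawn.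

The one group that is changed hangs on that methylene carbon. In the tert-butoxy member it is a tert-butoxy group, attached through its oxygen; in the 4-bromophenyl member it is a 4-bromophenyl group, attached through a ring carbon. The methylene carbon stands next to C6, which gains a bond, and the changed group stands on that methylene carbon, one atom away from C6. Neither new bond touches the group.

Each product is a triazole, with a five-membered ring of three nitrogens and two carbons. Around the ring the atoms run N1, N2, N3, C9, C6. The methanesulfonyl group stays on N3, the hydrogen on C9, and the substituted methylene carbon on C6.

Every barrier below is an electronic energy at B3LYP-D3(BJ)/def2-SVP; each structure is the one optimised in the gas phase, with the solvent model added by a single-point calculation; which barrier is the lower is said only for gaps over 1.0 kcal/mol; both members' barriers are counted from the separated molecules.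

In the gas phase the calculation gives 12.3 kcal/mol for the tert-butoxy member and 14.4 kcal/mol for the 4-bromophenyl member; the gap is 2.1 kcal/mol, and the lower barrier is the tert-butoxy member's.

In a conductor-like polarizable continuum model of acetonitrile the barrier is 15.1 kcal/mol for the tert-butoxy member and 17.0 kcal/mol for the 4-bromophenyl member; the gap is 1.9 kcal/mol, and the lower barrier is the tert-butoxy member's.

With the change of medium the tert-butoxy member's barrier moves by +2.8 kcal/mol and the 4-bromophenyl member's by +2.6 kcal/mol; the gap, the 4-bromophenyl member's barrier less the tert-butoxy member's, goes from +2.1 kcal/mol to +1.9 kcal/mol: a move of 0.2 kcal/mol.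

For the 420 pairs counted in this class, which 327 reactions make up, the sizes of the moves have these medians: 2.0 kcal/mol for a barrier, 0.3 kcal/mol for a gap; for eight of ten gaps the move is 0.8 kcal/mol or less; counted over the 226 pairs whose gap is called in the gas phase: the same order in the conductor-like model of acetonitrile in 185, the other order in none, too close to call in 41; this pair is one of those counted.

With a further pair of the class in view, the gap in the conductor-like model of acetonitrile is estimated as the gap in the gas phase, plus or minus 0.8 kcal/mol in eight cases of ten; a barrier by itself moves by 2.0 kcal/mol in the median, at least twice as far as a gap (0.3 kcal/mol); these numbers are on the change of medium alone, not on how true the continuum model is.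

Worked on this pair: a move of 0.2 kcal/mol, within the allowance of 0.8 kcal/mol; the pair's order holds: the tert-butoxy member has the lower barrier in the gas phase and in the conductor-like model of acetonitrile.

How often such an estimate holds was counted on some computed cases of the class; for further cases it may hold less often.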